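The forecaster pictured the six-membered ring on the left of `O=[S@:1]1[O:2][CH2:7][CH:5]=[CH:4][C@@H:8]1c1ccc(Br)cc1>>O=[S:1]=[O:2].Brc1ccc(/[CH:8]=[CH:4]/[CH:5]=[CH2:7])cc1` falling apart with two ring bonds cleaving at once. The step drawn here, read from left to right, is a retro-hetero-Diels-Alder loss of sulfur dioxide from a sultine to a diene. The ring as drawn runs from S1 through O2, C7, C5, C4 and C8 back to S1. S1 also carries an oxygen outside the ring, C7 is a methylene end, and C8 bears a hydrogen and the para-bromophenyl group. C4-C5 is the one double bond of the ring. On the right stand the two products: sulfur dioxide, which holds S1 and O2, and a diene chain in which the aryl group sits on C8, followed by C4, C5 and the terminal methylene C7. In the drawing, C8-S1 breaks and C7-O2 breaks. C4-C5 drops to a single bond, while C8-C4 rises to a double bond, C5-C7 rises to a double bond and O2-S1 rises to a double bond.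

The forecaster judged that the two breaking bonds would differ in character. In the forecaster's view C7-O2 was short and strong, while C8-S1 should be long and weak. The forecaster reasoned that any radical or cationic character at the benzylic C8 would spread into the aryl ring. C8-S1 should therefore stretch beyond its normal length at the transition state. C7-O2 should stretch to a lesser relative extent from its starting length. The forecaster expected the emerging diene to profit from conjugation with the aryl ring, and the forecaster reasoned that this should ease the climb. The forecaster argued that two stable closed-shell products, one of them a gas, should make the extrusion facile. The forecaster inferred its figure for the barrier from these arguments. With bond breaking partway along and the diene still forming, the transition state should be central.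

The geometry comes first. The optimised saddle point has a single imaginary frequency of 446i cm-1. For the carbon-sulfur bond, the path runs from C8-S1 measuring 1.95 Å at the reactant end of the path to C8-S1 measuring 2.46 Å at the transition state. The forecast of 2.45 Å for C8-S1 was 0.01 Å too short, which counts as a hit. The carbon-oxygen bond goes from C7-O2 measuring 1.44 Å at the reactant end of the path to C7-O2 measuring 1.87 Å at the transition state. The forecast of 1.95 Å for C7-O2 was 0.08 Å too long, which counts as a hit. The motion across the saddle point divides between these two bonds. Of the stretching of the two breaking bonds in the imaginary mode, C8-S1 makes up 8%, and of the stretching of the two breaking bonds in the imaginary mode, C7-O2 makes up 92%.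

Electronic structure is the next question. By bond order is meant the Wiberg bond order in the IAO basis, by charge the IAO charge, at B3LYP-D3(BJ)/def2-SVP. The two breaking bonds show a bond order of 0.32 for C8-S1 at the transition state and a bond order of 0.48 for C7-O2. The carbon skeleton of the diene shows a bond order of 1.38 for C8-C4, a bond order of 1.34 for C5-C7 and a bond order of 1.47 for C4-C5. The link inside the departing fragment comes in with a bond order of 1.10 for O2-S1. On the oxygen of that link, the calculation has O2 with a charge of -0.55 e at the reactant end of the path and O2 with a charge of -0.63 e at the transition state. The sulfur atom shows S1 with a charge of 1.22 e at the reactant end of the path and S1 with a charge of 1.20 e at the transition state.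

How far have the bonds travelled by the saddle point? C8-S1 has covered 60% of the way to its product bond order, and C7-O2 has covered 49% of the way to its product bond order. The two breaking bonds have made 55% of their change in bond order on average, with a synchronicity of 0.90 at the transition state. Along the path the bonds change in one stage. The blind forecast that the transition state would be central holds: the saddle point is central.

The height of the climb is the remaining question. Unless something else is named, an energy here is an electronic energy at ωB97M-V/def2-TZVP on geometries from B3LYP-D3(BJ)/def2-SVP in the gas phase, and a barrier is counted from the minimum at the reactant end of the path. Between the two ends of the path lies a 0.9 kcal/mol reaction energy in electronic energy between the minima at the two ends of the path at ωB97M-V/def2-TZVP//B3LYP-D3(BJ)/def2-SVP in the gas phase. Going from the gas phase to the SMD (solvation model based on density) continuum model of acetonitrile at B3LYP-D3(BJ)/def2-SVP, in electronic energy, moves the barrier, counted from the reactant at its lowest located minimum, by 0.2 kcal/mol, which counts as about the same. Going from the gas phase to the SMD (solvation model based on density) continuum model of toluene at B3LYP-D3(BJ)/def2-SVP, in electronic energy, moves the barrier, counted from the reactant at its lowest located minimum, by 0.1 kcal/mol, which counts as about the same. The barrier in electronic energy above the minimum at the reactant end of the path in the gas phase, always with the saddle point and the minima on both sides as optimised at B3LYP-D3(BJ)/def2-SVP, comes to 14.5 kcal/mol at B3LYP-D3(BJ)/def2-SVP, 14.4 kcal/mol at B3LYP/6-31G(d), 14.5 kcal/mol at B3LYP-D3(BJ)/6-31G(d), 23.7 kcal/mol at ωB97X-D/def2-SVP and 22.9 kcal/mol at ωB97M-V/def2-TZVP. The blind forecast of 25.0 kcal/mol for the barrier in electronic energy above the minimum at the reactant end of the path at ωB97M-V/def2-TZVP//B3LYP-D3(BJ)/def2-SVP in the gas phase was 2.1 kcal/mol too high.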